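`[N-:1]=[N+:9]=[O:5].CC(C)(C)OC[C:4]#[CH:8]`

The ring of atoms in which the bonds change has five members, N1, N9, O5, C4 and C8, three of them from one molecule and two from the other, in the reaction `[N-:1]=[N+:9]=[O:5].CC(C)(C)OC[C:4]#[CH:8]>>CC(C)(C)OC[c:4]1[o:5][n:9][n:1][cH:8]1`. The step drawn here, read from left to right, is a 1,3-dipolar cycloaddition of nitrous oxide to an alkyne. On the left, nitrous oxide is an open chain of three atoms: N1 at one end carries a formal negative charge, N9 in the middle carries a formal positive charge, and O5 stands at the other end, with N1-N9 and N9-O5 both drawn as double bonds. Its partner is a terminal alkyne, a tert-butyl ether in which a methylene group links the ether oxygen to C4 of the triple bond C4-C8. On the right stands one neutral molecule, an oxadiazole whose ring holds one oxygen, two nitrogens and two carbons, with the tert-butoxymethyl group still on C4. Two new bonds form: O5-C4 joins the oxygen end of the chain to the substituted alkyne carbon, and N1-C8 joins the negatively charged nitrogen end to the carbon that bears hydrogen. No connection between atoms is gone on the product side. O5-N9 drops to a single bond, and C4-C8, triple in the alkyne, stands as a double bond in the ring. The formal charges on N1 and N9 are gone from the drawing. The class is one in which two molecules become one; energies, geometries and harmonic frequencies alike come from B3LYP-D3(BJ)/def2-SVP, gas phase; for both reaction energies the reactant side's energy is taken off the product side's: a difference between the separate, relaxed molecules of the two sides; free energies are for ideal gases at 298.15 K, each species at 1 atm. This step's reaction energy is -47.7 kcal/mol in electronic energy and -33.1 kcal/mol in free energy: a correction of +14.6 kcal/mol. Two molecules end as one, so free motion has turned into vibration: the entropy term alone comes to +12.2 kcal/mol; beside the entropy term stands +2.4 kcal/mol of zero-point energy and thermal enthalpy. Whatever the class, over 22,021 computed steps in which two molecules become one, the largest with 28 non-hydrogen atoms, +18.1 kcal/mol is the median correction, and from +16.1 kcal/mol to +19.7 kcal/mol lie four in five; for a step whose class is not counted, that gives: electronic reaction energy plus 18.1 kcal/mol, margin 2.0 kcal/mol. That margin comes from the classes counted, most of them cycloadditions, and does not hold for every class: many steps that join two molecules add only about 15 kcal/mol. Narrowed to this class (56 counted steps) the median correction is +15.6 kcal/mol and four in five fall between +14.5 kcal/mol and +16.6 kcal/mol; the step told here stands inside that range. The reaction energy in free energy of a further step of this class is estimated by its electronic reaction energy plus 15.6 kcal/mol, the margin being 1.1 kcal/mol, as far as that range reaches from the median; neither margin says how accurate a reaction energy is at this level: each measures the spread of the correction. Here the rule by the count of molecules yields -29.6 kcal/mol and the calculation -33.1 kcal/mol: a gap of 3.5 kcal/mol, outside that rule's margin of 2.0 kcal/mol. The class's rule, worked likewise: -47.7 kcal/mol plus 15.6 kcal/mol gives -32.1 kcal/mol, 1.0 kcal/mol from the computed -33.1 kcal/mol, inside the class's margin of 1.1 kcal/mol; of the two the class's rule lands nearer.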